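What the two paths share is a skeleton: a ketone with a four-membered ring that also holds a carbon-carbon double bond, drawn as `CO[C@:4]1(c2ccoc2)[CH:5]=[CH:9][C:2]1=O` for one path and `CO[C@@:4]1(c2ccoc2)[CH:5]=[CH:9][C:2]1=O` for the other. The two drawings differ in the stereo mark at the ring carbon C4 and in nothing else. They are mirror images, and either enantiomer can take either path. C4 carries a methoxy group and a furan ring. Its two neighbours in the ring are the carbonyl carbon C2 and the alkene carbon C5, while C5 is double-bonded to C9, and C9 is joined to C2.

On either path the same bond breaks: C2-C4 breaks, and no new bond forms between atoms that were apart. With the ring open, the bonding shifts along the carbon chain: C2-C9 rises to a double bond, C5-C4 rises to a double bond, and C9-C5 drops to a single bond. The product in both cases is an open-chain ketene, with C2 double-bonded to oxygen and to C9. The methoxy group and the furan ring stay on C4.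

The bonds are therefore the same, and the fork lies in the geometry of the double bond C5-C4 in the product. The Z-alkene path ends in `CO/C(=C\C=C=O)c1ccoc1`, where the methoxy group and the ketene chain stand on the same side of that double bond. The E-alkene path ends in `CO/C(=C/C=C=O)c1ccoc1`, where these two stand on opposite sides and the furan ring shares a side with the ketene chain.

Several questions are open. Where along its path does each transition state stand? How high is each barrier? Do the two transition states differ in the breaking bond? And how do the two ketenes compare in energy?

For the progress of the bonds, the bond orders are of Wiberg's kind, in the IAO basis, at B3LYP-D3(BJ)/def2-SVP. As for the position on the path, the transition state is central in both paths.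

Next come the heights of the two saddle points. Throughout, energies are given in electronic energy at ωB97M-V/def2-TZVP//B3LYP-D3(BJ)/def2-SVP in the gas phase and a barrier is counted from the reactant at its lowest located minimum, unless something else is named. In the calculation, going from the E-alkene path to the Z-alkene path raises the barrier in electronic energy above the reactant at its lowest located minimum at ωB97M-V/def2-TZVP//B3LYP-D3(BJ)/def2-SVP in the gas phase by 7.0 kcal/mol, from 26.7 kcal/mol to 33.7 kcal/mol. With that gap in hand, the E-alkene path is favoured over the Z-alkene path, of the paths computed.

The next question concerns the breaking bond at the two saddle points: its length and how far its order has moved. Here the two paths are about the same in the C2-C4 distance and the share of its change in bond order that C2-C4 has made, all at the transition state.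

The two ketenes are next, each set against its reactant, and the reaction energy in electronic energy between the reactant and the product, each at its lowest located minimum at ωB97M-V/def2-TZVP//B3LYP-D3(BJ)/def2-SVP in the gas phase on the Z-alkene path, -7.6 kcal/mol, is lower than that on the E-alkene path, -6.1 kcal/mol. Another pair of barrier heights comes from the optimisation itself, where the barrier in electronic energy above the reactant at its lowest located minimum at B3LYP-D3(BJ)/def2-SVP in the gas phase on the Z-alkene path, 27.0 kcal/mol, is higher than that on the E-alkene path, 21.2 kcal/mol.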